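Let us start with what you can read off the drawings. On one side you have `O=[C:2]=[CH:8]Cl`. C2 is the central carbon of the ketene, with a doubly bonded oxygen on it, and its neighbour C8 carries a chlorine and a hydrogen. On the other side stands `COC(=O)OC[CH:5]=[O:9]`. C5 is the aldehyde carbon, with O9 doubly bonded to it and a hydrogen on it. Next to C5 sits a methylene carbon, and that carbon bears the carbonate group through an oxygen.

Now put the product beside them: `COC(=O)OC[C@H:5]1[C@H:8](Cl)[C:2](=O)[O:9]1`. What has to happen? Two new bonds appear, and each joins an atom of one partner to an atom of the other. C8-C5 forms. C2-O9 forms. C8-C2 drops to a single bond, and C5-O9 drops to a single bond as well. The product holds a four-membered ring with one oxygen in it. Read the substituents off that ring: C8 keeps its chlorine and its hydrogen, C5 keeps its hydrogen and its methylene neighbour, and C2 keeps its doubly bonded oxygen. The carbonate group stands on none of the bonds that change.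

So what is open? Where on the path does the transition state lie? How high is it? Do C8-C5 and C2-O9 change together, or one after the other? And how many stages does the path have? You cannot read any of that off the drawings, so we turn to the calculation.

Two conventions for what comes next. Energies are given in electronic energy at B3LYP-D3(BJ)/def2-SVP in the gas phase, unless something else is named, and a barrier is counted from the complex of the two partners, and by bond order is meant the Wiberg bond order in the IAO basis.

Take the two distances between the partners, C8-C5 and C2-O9, and keep your eye on them from the reactant end onward. 25% into the stretch of the path in which the bonds change, the electronic energy at B3LYP-D3(BJ)/def2-SVP in the gas phase stands at 19.3 kcal/mol above the complex of the two partners; C8-C5 is 2.33 Å long (bond order 0.20), C2-O9 is 1.99 Å long (0.25).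

Now move on to the top of the climb. Where does it lie? The transition state comes at 32% of the stretch of the path in which the bonds change. And how high is it? The climb comes out as a 20.4 kcal/mol barrier in electronic energy above the complex of the two partners at B3LYP-D3(BJ)/def2-SVP in the gas phase. Beside it stands a 22.2 kcal/mol barrier in electronic energy above the complex of the two partners at ωB97M-V/def2-TZVP//B3LYP-D3(BJ)/def2-SVP in the gas phase. How far have the bond changes come at that top? Judged by how far the bond changes have come, the transition state is early.

Back now to the two new bonds, one at a time. C8-C5 reaches half of its change at 43% of the stretch of the path in which the bonds change, and C2-O9 reaches half of its change at 40% of that stretch.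

Stay with the same pair of atoms in each bond and go on toward the product end, where you want to see the ring. 75% into the stretch of the path in which the bonds change, the electronic energy at B3LYP-D3(BJ)/def2-SVP in the gas phase stands at 5.0 kcal/mol below the complex of the two partners; C8-C5 is 1.71 Å long (bond order 0.87), C2-O9 is 1.41 Å long (0.92).

And the number of stages, the last of your questions? The path has a single stage.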